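`C[C:7](C)=[N+:8]=[N-:1].COC(=O)CC[C:6]#[CH:4]`

Two methyl groups sit on C7, the carbon end of the diazo group, and N1 is its bare nitrogen end. The alkyne has a hydrogen on C4 and, on C6, a chain of two methylene groups that ends in the methyl ester. The step as drawn is `C[C:7](C)=[N+:8]=[N-:1].COC(=O)CC[C:6]#[CH:4]>>COC(=O)CC[C:6]1=[CH:4][N:1]=[N:8][C:7]1(C)C`. The step drawn here, read from left to right, is a 1,3-dipolar cycloaddition of a diazo compound to an alkyne. C7-C6 and N1-C4 are the two new bonds. C7-N8 drops to a single bond, and C6-C4 is drawn triple on the left and double on the right. The product is a ring of five atoms: C7, N8, N1, C4 and C6.

The forecaster reasoned that the two methyl groups on C7 raise the donor character of the diazo compound. It judged the alkyne plain and the distant ester nearly silent. The forecaster expected the pairing to be weakly polarised. The forecaster argued that joining C7 to C6 puts the two substituted atoms side by side, and that this should cost some energy at the barrier. The forecaster expected an exothermic step from trading two weak pi bonds for two single bonds. It thought that losing the high energy of the diazo group and forming a conjugated ring would add to this. The two methyl groups on the ring carbon should temper it only slightly.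

What follows is electronic energy at ωB97M-V/def2-TZVP on geometries from B3LYP-D3(BJ)/def2-SVP in the gas phase, with each barrier counted from the separated molecules, wherever nothing else is named. The calculation finds a 12.9 kcal/mol barrier in electronic energy above the separated molecules at ωB97M-V/def2-TZVP//B3LYP-D3(BJ)/def2-SVP in the gas phase. The blind forecast of 20.0 kcal/mol for the barrier in electronic energy above the separated molecules at ωB97M-V/def2-TZVP//B3LYP-D3(BJ)/def2-SVP in the gas phase proved 7.1 kcal/mol too high.

With zero-point energy counted, the climb stands at a 14.2 kcal/mol barrier in electronic energy with zero-point energy above the separated molecules at ωB97M-V/def2-TZVP//B3LYP-D3(BJ)/def2-SVP in the gas phase. The enthalpy version is a 13.5 kcal/mol barrier in enthalpy above the separated molecules at ωB97M-V/def2-TZVP//B3LYP-D3(BJ)/def2-SVP in the gas phase. The free energy of activation is the difference in Gibbs free energy between the saddle point and the starting molecules, the quantity that enters a rate expression. The harmonic treatment gives a 27.1 kcal/mol barrier in free energy (harmonic, 1 atm) above the separated molecules at ωB97M-V/def2-TZVP//B3LYP-D3(BJ)/def2-SVP in the gas phase. Going from electronic energy to free energy (harmonic, 1 atm) at B3LYP-D3(BJ)/def2-SVP in the gas phase raises the barrier, counted from the separated molecules, by 14.2 kcal/mol. Treating the low modes after Grimme gives a 27.8 kcal/mol barrier in free energy (low modes after Grimme, 1 atm) above the separated molecules at ωB97M-V/def2-TZVP//B3LYP-D3(BJ)/def2-SVP in the gas phase. A change of standard state brings a 25.2 kcal/mol barrier in free energy (harmonic, 1 M) above the separated molecules at ωB97M-V/def2-TZVP//B3LYP-D3(BJ)/def2-SVP in the gas phase for the harmonic treatment and a 25.9 kcal/mol barrier in free energy (low modes after Grimme, 1 M) above the separated molecules at ωB97M-V/def2-TZVP//B3LYP-D3(BJ)/def2-SVP in the gas phase for the Grimme one.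

The step ends with a reaction energy of -55.3 kcal/mol in electronic energy between the minima at the two ends of the path at ωB97M-V/def2-TZVP//B3LYP-D3(BJ)/def2-SVP in the gas phase. The geometry method gives a reaction energy of -49.5 kcal/mol in electronic energy between the minima at the two ends of the path at B3LYP-D3(BJ)/def2-SVP in the gas phase. The separate molecules show a reaction energy of -60.5 kcal/mol in electronic energy between the separate, relaxed molecules of the two sides at ωB97M-V/def2-TZVP//B3LYP-D3(BJ)/def2-SVP in the gas phase. The blind forecast of -47.0 kcal/mol for the reaction energy in electronic energy between the separate, relaxed molecules of the two sides at ωB97M-V/def2-TZVP//B3LYP-D3(BJ)/def2-SVP in the gas phase proved 13.5 kcal/mol too high.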